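Take the reaction as drawn, `N[CH:5]([NH2:6])[CH:1](O)C[CH:9]=[CH2:7]>>O[CH:1]1C[CH:9]1[CH3:7].[H]/[N:6]=[CH:5]\N`, and ask what the drawing alone can tell. C5 carries two amino groups. One of them is N6, which holds H6. C5 is bonded to C1, and C1 bears a hydroxyl group. From C1 a methylene group leads to C9, and C9 is joined by a double bond to the terminal carbon C7.

Which bonds must change? The products settle that. One of them is `O[CH:1]1C[CH:9]1[CH3:7]`, a three-membered ring that keeps the hydroxyl group on C1 and has C7 as a methyl group on C9. The other is `[H]/[N:6]=[CH:5]\N`, which holds C5 and N6 together by a double bond. Two bonds form, C7-H6 and C1-C9, and two break, N6-H6 and C1-C5. C5-N6 gains double-bond character, and C9-C7 drops to a single bond. The methylene group between C1 and C9 keeps both its bonds, and the second amino group stays on C5. At the transition state the reacting atoms N6, C5, C1, C9, C7 and H6 form a ring of six atoms. The drawing leaves open how high the path climbs, in what sequence the bonds move and where the top lies.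

From the structures one would expect the lone pair on N6 to push into C5 and help C5 depart. The forecaster reasoned that the alkene would take up the electrons of the breaking C1-C5 bond. The forecaster judged this cleavage to be the easiest part of the motion. The hydrogen transfer from N6 to C7 was thought to be a long reach that would lag behind. The forecaster concluded that C1-C5 would change ahead of N6-H6. It expected a path in two stages. The transition state should sit roughly midway between the two ends. The forecaster argued that the new carbon-nitrogen double bond and the new carbon-hydrogen bond would only partly compensate for the broken carbon-carbon bond and the new ring, and it expected the barrier to reflect that.

What has to be known now is what the calculation gives, and a number means something only under a stated convention. That convention comes here: what follows is electronic energy at B3LYP-D3(BJ)/def2-SVP in the gas phase wherever nothing else is named, with each barrier counted from the minimum at the reactant end of the path. A second one concerns the bonds: the charges are IAO charges and the bond orders are of Wiberg's kind, in the IAO basis.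

Where do the four bonds stand at the start of the stretch in which they change? 1% into the stretch of the path in which the bonds change, the electronic energy at B3LYP-D3(BJ)/def2-SVP in the gas phase stands at 33.3 kcal/mol above the minimum at the reactant end of the path; C7-H6 is 2.17 Å long (bond order 0.02), C1-C9 is 2.33 Å long (0.03), N6-H6 is 1.01 Å long (0.90), C1-C5 is 1.86 Å long (0.81).

That fixes one point of the path. How high is its top? The climb comes out as a 71.1 kcal/mol barrier in electronic energy above the minimum at the reactant end of the path at B3LYP-D3(BJ)/def2-SVP in the gas phase. Beside it stands a 79.9 kcal/mol barrier in electronic energy above the minimum at the reactant end of the path at ωB97M-V/def2-TZVP//B3LYP-D3(BJ)/def2-SVP in the gas phase. The blind forecast of 49.0 kcal/mol for the barrier in electronic energy above the minimum at the reactant end of the path at B3LYP-D3(BJ)/def2-SVP in the gas phase came out 22.1 kcal/mol too low.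

A height still leaves the place open. Where on the path does the top lie? The transition state lies at 64% of the stretch of the path in which the bonds change. As to that place, the blind forecast that the transition state would be central holds: judged by how far the bond changes have come, the transition state is central.

Which bond stands where at that saddle point? Begin with the two bonds that break: at the transition state, N6-H6 is less advanced than C1-C5. Turn then to the ring closure: at the transition state, C1-C9 is further along than N6-H6. And the two bonds of the migrating hydrogen? At the transition state, N6-H6 and C7-H6 are about equally far along.

One snapshot leaves the sequence open, and for that the whole path is needed. At what point does each bond reach the middle of its change? C1-C5 reaches half of its change at 45% of the stretch of the path in which the bonds change, while N6-H6 reaches half of its change at 74% of that stretch. For the sequence itself, the blind forecast that C1-C5 would change before N6-H6 along the path holds: along the path C1-C5 changes before N6-H6.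

The hydrogen needs a check of its own: are its departure from N6 and its arrival on C7 separate events? C7-H6 reaches half of its change at 75% of the stretch of the path in which the bonds change, and along the path N6-H6 and C7-H6 change together. Along the path C7-H6 lags behind C1-C5. How many stages does all this make? The blind forecast that the path would run in two stages does not hold: the path runs in one stage.

One question remains: what does the molecule look like beyond the saddle point? The place to look is H6 with its two partners N6 and C7, and then the ring bond C1-C9. 75% into the stretch of the path in which the bonds change, the electronic energy at B3LYP-D3(BJ)/def2-SVP in the gas phase stands at 66.0 kcal/mol above the minimum at the reactant end of the path; C7-H6 is 1.46 Å long (bond order 0.47), C1-C9 is 1.81 Å long (0.72), N6-H6 is 1.30 Å long (0.43), C1-C5 is 2.55 Å long (0.11). The point at 75% of that stretch is not the path's end: its energy stands 59.7 kcal/mol above the minimum at the product end of the path. The calculation gives a reaction energy in electronic energy between the minima at the two ends of the path at B3LYP-D3(BJ)/def2-SVP in the gas phase that comes to 6.3 kcal/mol.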